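In `[H]/[O+]=C(/C)[N:9]1[CH-:3][C@:6]1(C)CN>>C/C(O)=[N:9]\[CH:3]=[C:6](/C)CN`, the reactant is drawn as a three-membered ring. Its atoms are N9, C3 and C6. N9 carries a carbon that bears a methyl group and a positively charged oxygen with its hydrogen. C3 carries one hydrogen and the formal negative charge. C6 carries a methyl group and an aminomethyl group.

The product is an open chain. C6-N9 breaks, and C6-C3 rises to a double bond. N9 stays on C3 and is now doubly bonded to the carbon that bore the positively charged oxygen, where a neutral hydroxyl group stands. Both formal charges are gone, and the methyl and aminomethyl groups stay on C6.

The saddle point of this ring opening and the minima on both sides were optimised at B3LYP-D3(BJ)/def2-SVP in gas phase. The two other levels, M06-2X/def2-TZVP and ωB97M-V/def2-TZVP, are single points on those geometries. How high is the barrier at each level, and how far does the number differ from one level to the next? And what is the reaction energy at each?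

For what comes next, energies are given in electronic energy at B3LYP-D3(BJ)/def2-SVP in the gas phase, unless something else is named, and a barrier is counted from the minimum at the reactant end of the path.

The shifts come first, one single-point level at a time. In the calculation, in electronic energy in the gas phase, the change from B3LYP-D3(BJ)/def2-SVP to M06-2X/def2-TZVP//B3LYP-D3(BJ)/def2-SVP raises the barrier, counted from the minimum at the reactant end of the path, by 2.7 kcal/mol.

Then comes the remaining single-point level. The computed result is that in electronic energy in the gas phase, the change from B3LYP-D3(BJ)/def2-SVP to ωB97M-V/def2-TZVP//B3LYP-D3(BJ)/def2-SVP moves the barrier, counted from the minimum at the reactant end of the path, by 0.7 kcal/mol, which counts as about the same.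

With the shifts settled, what are the barriers themselves? As computed, with the saddle point and the minima on both sides kept as optimised at B3LYP-D3(BJ)/def2-SVP, the barrier in electronic energy above the minimum at the reactant end of the path in the gas phase comes to 8.2 kcal/mol at B3LYP-D3(BJ)/def2-SVP, 10.9 kcal/mol at M06-2X/def2-TZVP and 8.9 kcal/mol at ωB97M-V/def2-TZVP.

Now the two ends of the path. The calculation puts the ring opening at a reaction energy of -69.3 kcal/mol in electronic energy between the minima at the two ends of the path at B3LYP-D3(BJ)/def2-SVP in the gas phase. Next in the same order of levels comes a reaction energy of -67.7 kcal/mol in electronic energy between the minima at the two ends of the path at M06-2X/def2-TZVP//B3LYP-D3(BJ)/def2-SVP in the gas phase. The series closes with a reaction energy of -70.0 kcal/mol in electronic energy between the minima at the two ends of the path at ωB97M-V/def2-TZVP//B3LYP-D3(BJ)/def2-SVP in the gas phase.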